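What happens in the step `CC(=O)/[CH:2]=[N+:1](/C)[O-:3].O=[N+]([O-])[CH:8]=[CH2:7]>>CC(=O)[C@@H:2]1[N:1](C)[O:3][C@H:8]([N+](=O)[O-])[CH2:7]1`, and how high is its barrier?

The ring of five atoms in which the bonds change at the saddle point runs from C2 to N1, from N1 to O3, from O3 to C8, from C8 to C7 and from C7 back to C2. Three of these links exist in the reactants and two do not. The left-hand partner is a nitrone. C2 carries one hydrogen and the acetyl group and is doubly bonded to N1; N1 carries the methyl group and a formal positive charge; O3 is singly bonded to N1 and carries a formal negative charge. The right-hand partner is nitroethene: C7 is a methylene end, doubly bonded to C8, and C8 carries one hydrogen and the nitro group.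

The labels of the product say which ends meet. The carbon end of the nitrone, C2, joins the methylene end C7, and C2-C7 forms. The oxygen end, O3, joins the carbon that bears the nitro group, and O3-C8 forms. Two bonds form in this one step, and none breaks as drawn. C2-N1 drops to a single bond, and C7-C8 drops to a single bond. The N1-O3 link is drawn single on both sides, and the formal charges on N1 and O3 are absent from the product.

The product is a five-membered ring of one nitrogen, one oxygen and three carbons. In it C7 is the methylene between C2 and C8, the acetyl group stands on C2, and the nitro group stands on C8, next to O3. C2 and C8 are stereocentres as drawn.

No structure was relaxed in a solvent: each number there rests on single points at the gas-phase geometries and is set against the gas phase; energies are electronic, at B3LYP-D3(BJ)/def2-SVP, the barrier counted from the complex of the two partners; 0.5 kcal/mol or less counts as about the same. For the closure of this ring, the calculation gives a barrier of 11.4 kcal/mol in the gas phase. The structure at this saddle point is exo, with the acetyl carbonyl group s-trans to the reacting C2-N1 double bond. Acetonitrile raises the barrier by 0.7 kcal/mol in the conductor-like model and raises it by 0.4 kcal/mol in SMD: the second counts as about the same as in the gas phase. Toluene raises the barrier by 0.4 kcal/mol in the conductor-like model and raises it by 0.4 kcal/mol in SMD: both count as about the same as in the gas phase. The acetyl group on C2 and the nitro group on C8 are drawn unchanged on both sides of the arrow. Acetonitrile and toluene leave the barrier about where the other does, 0.3 kcal/mol apart, both in the conductor-like model. Charges are IAO charges. The labelled atoms are C2, N1 and O3 of the nitrone and C7 and C8 of nitroethene; at them C2-C7 forms, O3-C8 forms, C2-N1 drops to a single bond and C7-C8 drops to a single bond. At the transition state the labelled atoms bear 0.20 e less charge, signs aside, than at the reactant end of the path. Take 100 steps computed alike whose labelled atoms bear over 0.10 e less charge, signs aside, at the transition state: acetonitrile in the conductor-like model lowers the barrier in 31 of them, leaves it about the same in 36 and raises it in 33; this step is among the 33 with the higher barrier; in SMD acetonitrile leaves this step's barrier about the same.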